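How high is the barrier of the step `Brc1ccc([CH2:7][OH:3])cc1.COC[N:9]=[CH2:8]>>Brc1ccc([CH:7]=[O:3])cc1.COC[NH:9][CH3:8]`, and how does that number depend on what is quoted? Two bonds break, O3-H3 and H7-C7, and two form, H3-N9 and H7-C8. H3 passes from O3 to N9, and H7 passes from C7 to C8. C7-O3 rises to a double bond, and C8-N9 drops to a single bond. The step drawn here, read from left to right, is an uncatalysed transfer of two hydrogens from an alcohol to an imine.

Three questions are open. How high is the saddle point on the reference scale? How far does the number move with the kind of energy? How far does it move with the level of theory and the medium?

Energies are given in electronic energy at ωB97M-V/def2-TZVP//B3LYP-D3(BJ)/def2-SVP in the gas phase and a barrier is counted from the separated molecules, unless something else is named. On this scale the calculation finds a barrier that comes to 25.5 kcal/mol above the separated molecules, in electronic energy at ωB97M-V/def2-TZVP//B3LYP-D3(BJ)/def2-SVP in the gas phase.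

Zero-point energy is the first term to enter, and with it the step has a barrier that comes to 23.1 kcal/mol above the separated molecules, in electronic energy with zero-point energy at ωB97M-V/def2-TZVP//B3LYP-D3(BJ)/def2-SVP in the gas phase. Enthalpy comes next, with a barrier that comes to 22.4 kcal/mol above the separated molecules, in enthalpy at ωB97M-V/def2-TZVP//B3LYP-D3(BJ)/def2-SVP in the gas phase.

The next kind is the one that enters the rate constant of transition state theory: the difference between the transition state and the reactants in their standard state. The harmonic treatment gives a barrier that comes to 35.8 kcal/mol above the separated molecules, in free energy (harmonic, 1 atm) at ωB97M-V/def2-TZVP//B3LYP-D3(BJ)/def2-SVP in the gas phase. The treatment of the low modes gives a barrier that comes to 36.9 kcal/mol above the separated molecules, in free energy (low modes after Grimme, 1 atm) at ωB97M-V/def2-TZVP//B3LYP-D3(BJ)/def2-SVP in the gas phase. The other standard state gives the harmonic treatment a barrier that comes to 33.9 kcal/mol above the separated molecules, in free energy (harmonic, 1 M) at ωB97M-V/def2-TZVP//B3LYP-D3(BJ)/def2-SVP in the gas phase. With the low modes treated in the same way, the computed value is a barrier that comes to 35.0 kcal/mol above the separated molecules, in free energy (low modes after Grimme, 1 M) at ωB97M-V/def2-TZVP//B3LYP-D3(BJ)/def2-SVP in the gas phase.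

Now the level of theory, on unchanged geometries. The barrier in electronic energy above the separated molecules in the gas phase, always with the saddle point and the minima on both sides as optimised at B3LYP-D3(BJ)/def2-SVP, comes to 13.9 kcal/mol at B3LYP-D3(BJ)/def2-SVP, 22.2 kcal/mol at M06-2X/6-31G(d), 17.7 kcal/mol at PBE0-D3(BJ)/def2-TZVP and 25.5 kcal/mol at ωB97M-V/def2-TZVP. Set against the geometry's own level, in electronic energy in the gas phase, the change from B3LYP-D3(BJ)/def2-SVP to M06-2X/6-31G(d)//B3LYP-D3(BJ)/def2-SVP raises the barrier, counted from the separated molecules, by 8.3 kcal/mol. Likewise, in electronic energy in the gas phase, the change from B3LYP-D3(BJ)/def2-SVP to PBE0-D3(BJ)/def2-TZVP//B3LYP-D3(BJ)/def2-SVP raises the barrier, counted from the separated molecules, by 3.8 kcal/mol.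

The continuum media come last. Acetonitrile is the first medium: the barrier, counted from the separated molecules, rises by 1.8 kcal/mol on the way from the gas phase into a conductor-like polarizable continuum model of acetonitrile, at B3LYP-D3(BJ)/def2-SVP, in electronic energy. A second model of that solvent is next: the barrier, counted from the separated molecules, moves by 0.9 kcal/mol on the way from the gas phase into the SMD (solvation model based on density) continuum model of acetonitrile, at B3LYP-D3(BJ)/def2-SVP, in electronic energy: the two values count as about the same. Toluene is treated the same way: the barrier, counted from the separated molecules, rises by 1.1 kcal/mol on the way from the gas phase into a conductor-like polarizable continuum model of toluene, at B3LYP-D3(BJ)/def2-SVP, in electronic energy. Its second model completes the set: the barrier, counted from the separated molecules, moves by 0.4 kcal/mol on the way from the gas phase into the SMD (solvation model based on density) continuum model of toluene, at B3LYP-D3(BJ)/def2-SVP, in electronic energy: the two values count as about the same.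

The step ends at `O=Cc1ccc(Br)cc1` and `CNCOC`. The path has a reaction energy of -10.6 kcal/mol between the minima at the two ends of the path, in electronic energy at B3LYP-D3(BJ)/def2-SVP in the gas phase. The step has a reaction energy of -8.7 kcal/mol between the minima at the two ends of the path, in electronic energy at ωB97M-V/def2-TZVP//B3LYP-D3(BJ)/def2-SVP in the gas phase.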